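In the reaction `C/[N:6]=[CH:9]/[N-:4][N+:8]#[C:2]C1CCCC1>>C[n:6]1[cH:9][n:4][n:8][c:2]1C1CCCC1`, a methyl group sits on N6 and a cyclopentyl group on C2, the two ends of an open chain of five atoms. The step drawn here, read from left to right, is a ring closure of an N-imidoyl nitrile imine to a 4H-1,2,4-triazole. Along the chain, N6 carries a double bond to C9, which bears a hydrogen. C9 is singly bonded to N4, which carries the formal negative charge, and N4 is singly bonded to N8, which carries the formal positive charge. N8 is joined to C2 by a triple bond. The new bond C2-N6 closes a five-membered ring. In a Kekulé form of the product, C2-N8 drops to a double bond, C9-N6 drops to a single bond and N4-C9 rises to a double bond. N6 now bears the methyl carbon, C9 and C2, C2 bears N6, N8 and the cyclopentyl group, and N4 and N8 carry no formal charge. On geometries from B3LYP-D3(BJ)/def2-SVP throughout: electronic energies in the gas phase, with barriers from the reactant at its lowest located minimum. This step's barrier is 6.2 kcal/mol at B3LYP-D3(BJ)/def2-SVP and 4.1 kcal/mol at ωB97M-V/def2-TZVP: it moves by -2.1 kcal/mol. Among the 65 steps of its class computed alike the median move is -1.1 kcal/mol; between -1.8 kcal/mol and -0.8 kcal/mol lie eight of ten: this step lies under the lower end of that span. What carries over to a next step computed alike is the barrier at B3LYP-D3(BJ)/def2-SVP plus the class's median, with an allowance of 0.7 kcal/mol, as an estimate of the barrier at ωB97M-V/def2-TZVP: for eight of ten or more of the counted steps the allowance was enough. Left as they are, this step's two barriers are 2.1 kcal/mol apart; with the median added the sum reads 5.1 kcal/mol and misses by 1.0 kcal/mol: outside the allowance. None of the 65 steps counted is this step.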